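`O=C[C:6]#[C:9][CH2:8][O:1][CH:5]=[CH2:2]`

C2-C6 forms and O1-C8 breaks: these are the two bonds that turn `O=C[C:6]#[C:9][CH2:8][O:1][CH:5]=[CH2:2]` into `O=C[C:6]([CH2:2][CH:5]=[O:1])=[C:9]=[CH2:8]`.

What goes along with them in the drawn structures? C5-O1 rises to a double bond and C2-C5 drops to a single bond, so the vinyl ether end becomes an aldehyde. C8-C9 rises to a double bond, and C9-C6, drawn triple in the reactant, is drawn double in the product, so the alkyne carbons end up in an allene.

What shape does the saddle point have? The reacting atoms O1, C5, C2, C6, C9 and C8 form a ring of six atoms there. The saddle point and the minima on both sides were optimised at B3LYP-D3(BJ)/def2-SVP in the gas phase; each further level is a single point on those structures.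

How is the energy counted? In what comes next, energies are given in electronic energy at B3LYP-D3(BJ)/def2-SVP in the gas phase, unless something else is named, and a barrier is counted from the reactant at its lowest located minimum.

What does the dispersion term do to the barrier of this step? The calculation finds that at B3LYP-D3(BJ)/def2-SVP, in electronic energy, the D3(BJ) dispersion term lowers the barrier, counted from the reactant at its lowest located minimum, by 2.3 kcal/mol.

What does going to the third level do to it? Here, set against B3LYP-D3(BJ)/def2-SVP, PBE0-D3(BJ)/def2-TZVP//B3LYP-D3(BJ)/def2-SVP moves the barrier, counted from the reactant at its lowest located minimum, by 0.9 kcal/mol, which counts as about the same, both in electronic energy in the gas phase.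

How high, then, is the barrier at each of the three levels? Level by level, keeping the structures of the saddle point and of the minima on both sides as B3LYP-D3(BJ)/def2-SVP gave them, the barrier in electronic energy above the reactant at its lowest located minimum in the gas phase is 21.9 kcal/mol at B3LYP-D3(BJ)/def2-SVP, 24.2 kcal/mol at B3LYP/def2-SVP and 21.0 kcal/mol at PBE0-D3(BJ)/def2-TZVP.

And what does the step give back once the product has relaxed? At the geometry's own level the computed value is a -29.6 kcal/mol reaction energy in electronic energy between the separate, relaxed molecules of the two sides at B3LYP-D3(BJ)/def2-SVP in the gas phase. The same question put with the dispersion term left out yields a -28.3 kcal/mol reaction energy in electronic energy between the separate, relaxed molecules of the two sides at B3LYP/def2-SVP//B3LYP-D3(BJ)/def2-SVP in the gas phase. The third level returns a -29.5 kcal/mol reaction energy in electronic energy between the separate, relaxed molecules of the two sides at PBE0-D3(BJ)/def2-TZVP//B3LYP-D3(BJ)/def2-SVP in the gas phase.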